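`O=c1o[cH:5][cH:6][cH:4][cH:2]1.C[C:3](C)=[CH:7]Cl>>C[C:3]1(C)[C@@H:5]2OC(=O)[C@@H:2]([CH:4]=[CH:6]2)[C@H:7]1Cl`

`O=c1o[cH:5][cH:6][cH:4][cH:2]1.C[C:3](C)=[CH:7]C=O>>C[C:3]1(C)[C@H:5]2OC(=O)[C@H:2]([CH:4]=[CH:6]2)[C@@H:7]1C=O`

One class holds both reactions shown: taken from left to right as drawn, either one is a Diels-Alder reaction of a 2-pyrone with an alkene.

The chloro member and the formyl member share one pyrone, whose ring carbons C2, C4, C6 and C5 stand in a row: C2 beside the carbonyl carbon, C5 beside the ring oxygen. Each left-hand side holds two separate molecules, this pyrone and an alkene with the double bond C7-C3, where C3 carries two methyl groups and C7 carries a hydrogen and a further group. Each right-hand side holds one bicyclic molecule, a carbon ring spanned by the ester bridge of the former pyrone. That molecule has two bonds that the left-hand side lacks, C2-C7 and C5-C3, the same two in both reactions. C7-C3 drops to a single bond, C2-C4 and C6-C5 each drop to a single bond, and C4-C6 rises to a double bond. No connection between two atoms of the left-hand side is gone on the right. One group is changed: the chloro member has a chlorine atom on C7, the formyl member a formyl group, attached through its carbon. On the left-hand side this group sits on C7, an atom whose bonds change. On the right-hand side it sits on C7 as well, and C7 is now bonded to both C2 and C3.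

One definition serves both members: right-hand side less left-hand side, taken between the separate, relaxed molecules of the two sides; lower means further towards the negative; at 1.0 kcal/mol or less apart, two reaction energies are too close to call; the same structures, optimised at B3LYP-D3(BJ)/def2-SVP, are used for both kinds of energy, and the harmonic frequencies come from that level; the four reaction energies are computed at B3LYP-D3(BJ)/def2-SVP for the gas phase; free energy is meant at 298.15 K, with each molecule as an ideal gas at 1 atm; two molecules end as one in both reactions: translation and rotation are given up for vibration, a loss of entropy that the free energy counts and the electronic energy does not.

Taken in electronic energy, the reaction energy is -22.1 kcal/mol in the chloro member's case and -18.6 kcal/mol in the formyl member's: the chloro member is lower in reaction energy by 3.5 kcal/mol.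

In free energy the chloro member shows a reaction energy of -2.8 kcal/mol, the formyl member one of 0.7 kcal/mol: a difference of 3.5 kcal/mol, and the chloro member lies lower.

On paper, the formyl member's reaction forwards and the chloro member's backwards add up to an exchange, whose energy is the formyl member's reaction energy less the chloro member's.

From electronic energy to free energy, +19.3 kcal/mol is the shift of the chloro member's reaction energy and +19.3 kcal/mol that of the formyl member's; the difference is +3.5 kcal/mol both times: unchanged to the tenth.

In this class, where 178 pairs of 125 reactions are counted, a pair's difference changes by a median of 0.3 kcal/mol, against 18.7 kcal/mol for a reaction energy alone, both as sizes; in eight pairs out of ten the change is 0.7 kcal/mol or less; of 124 pairs with a lower member in electronic energy, that member is still the lower in free energy in 109, the other one in none, and the call is too close in 15; that count includes this pair.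

For one more pair from the class, the difference in electronic energy serves as the estimate in free energy, to within 0.7 kcal/mol eight times out of ten; of the 124 ranked pairs the ranking survives in 109; single reaction energies are shifted at least twice as much, 18.7 kcal/mol against 0.3 kcal/mol in the median; the accuracy of the harmonic treatment is not what these counts test.

The rule holds exactly here: the difference is the same to the tenth at both settings; and the chloro member keeps the lower reaction energy from electronic energy to free energy.

How often such an estimate holds was counted on some computed cases of the class; for further cases it may hold less often.

With the geometries unchanged, a better level, ωB97M-V/def2-TZVP, gives electronic reaction energies of -27.6 kcal/mol for the chloro member and -26.0 kcal/mol for the formyl member. In free energy that makes -6.7 kcal/mol for the formyl member, which is downhill, not uphill.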